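The reaction as drawn is `CO[C:8](=[O:1])[N-:4][N+:5]#[C:7]c1ccc(Cl)cc1>>CO[c:8]1[o:1][c:7](-c2ccc(Cl)cc2)[n:5][n:4]1`. C7 carries the chlorophenyl ring and stands in a triple bond to N5, which bears a formal positive charge. Its neighbour N4 bears a formal negative charge and is bonded to C8, the carbon of an alkoxycarbonyl group that holds the carbonyl oxygen O1 and a methoxy group. The product has no formal charges and holds a five-membered ring of two nitrogens, two carbons and one oxygen. The bond that forms is C7-O1. C8-O1 drops to a single bond, N5-C7 drops from a triple to a double bond, and N4-C8 gains double-bond character. As drawn, from left to right, this step is a ring closure of an N-acyl nitrile imine to a 1,3,4-oxadiazole. The ring closes through the carbonyl oxygen of the alkoxycarbonyl group on nitrogen, not through that group's alkoxy oxygen. How high is the barrier of this step? How does that height depend on the kind of energy quoted and on the point from which it is counted? Where does the step lead?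

Throughout, the level is ωB97M-V/def2-TZVP//B3LYP-D3(BJ)/def2-SVP in the gas phase, the energies are given in electronic energy and a barrier is counted from the reactant at its lowest located minimum, unless something else is named. On that footing the calculation finds a barrier of 9.6 kcal/mol at ωB97M-V/def2-TZVP//B3LYP-D3(BJ)/def2-SVP in the gas phase, in electronic energy, above the reactant at its lowest located minimum. Zero-point energy is the next term, and with it the count stands at a barrier of 9.2 kcal/mol at ωB97M-V/def2-TZVP//B3LYP-D3(BJ)/def2-SVP in the gas phase, in electronic energy with zero-point energy, above the reactant at its lowest located minimum. The following kind of energy, enthalpy, brings a barrier of 8.5 kcal/mol at ωB97M-V/def2-TZVP//B3LYP-D3(BJ)/def2-SVP in the gas phase, in enthalpy, above the reactant at its lowest located minimum. The free energy of activation is the free-energy difference between the transition state and the starting state, the quantity that enters a rate constant. The harmonic treatment yields a barrier of 10.4 kcal/mol at ωB97M-V/def2-TZVP//B3LYP-D3(BJ)/def2-SVP in the gas phase, in free energy (harmonic, 1 atm), above the reactant at its lowest located minimum. A separate treatment of the low modes yields a barrier of 10.1 kcal/mol at ωB97M-V/def2-TZVP//B3LYP-D3(BJ)/def2-SVP in the gas phase, in free energy (low modes after Grimme, 1 atm), above the reactant at its lowest located minimum. The standard state comes next, and the harmonic count in the other state is a barrier of 10.4 kcal/mol at ωB97M-V/def2-TZVP//B3LYP-D3(BJ)/def2-SVP in the gas phase, in free energy (harmonic, 1 M), above the reactant at its lowest located minimum. The low-mode count in that state is a barrier of 10.1 kcal/mol at ωB97M-V/def2-TZVP//B3LYP-D3(BJ)/def2-SVP in the gas phase, in free energy (low modes after Grimme, 1 M), above the reactant at its lowest located minimum.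

One molecule reacts, so the count needs no complex of two partners. The path itself begins in a minimum of its own at the reactant end, and the saddle point stands at a barrier of 7.1 kcal/mol at ωB97M-V/def2-TZVP//B3LYP-D3(BJ)/def2-SVP in the gas phase, in electronic energy, above the minimum at the reactant end of the path. The step has a -33.9 kcal/mol reaction energy at ωB97M-V/def2-TZVP//B3LYP-D3(BJ)/def2-SVP in the gas phase, in electronic energy, between the minima at the two ends of the path. The step also shows a -24.8 kcal/mol reaction energy at B3LYP-D3(BJ)/def2-SVP in the gas phase, in electronic energy, between the minima at the two ends of the path.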